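Question: for the step that joins `C[C:8](C)=[C:2]=O` and `CCC[CH:1]=[O:6]`, how high is the barrier, how long are C8-C1 and C2-O6 at the transition state, and what does that transition state look like?

The forecaster reasoned that the central ketene carbon C2 should be strongly electrophilic and that C8 with its two methyl groups should be nucleophilic. It thought the two methyl groups would raise the electron density on C8. It reasoned that O6 would be the nucleophile to attack C2 and that C1 would be the electrophile that C8 must reach. The forecaster pictured the lone pair of O6 adding to C2 in the plane of the ketene. That contact should be short at the saddle point. C8-C1 should stay long there because the ketene would have to twist before C8 could reach C1. The forecaster thought the propyl chain on C1 would make that carbon somewhat less electrophilic and would push the barrier upward. It reasoned that charge separation would go unrelieved with no catalyst and no solvent, and it expected this to push the barrier up as well. The forecaster concluded that the transition state should be early because C8-C1 would still be long and the ring would not yet be established.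

As drawn, from left to right, this step is a [2+2] cycloaddition of a ketene with a carbonyl compound to a beta-lactone.

Partner A is `C[C:8](C)=[C:2]=O`, which bears C2 and C8, and partner B is `CCC[CH:1]=[O:6]`, which bears C1 and O6. Two bonds form, C8-C1 and C2-O6. C8-C2 drops to a single bond, and C1-O6 drops to a single bond. The product is drawn as a four-membered ring bearing a carbonyl group. C2 bears that carbonyl group, and O6 is the ring oxygen. C8 bears both methyl groups, and C1 bears the propyl chain and one hydrogen. Along the path the bonds change in one stage.

What do the two new bonds look like at the saddle point? The calculation places C8-C1 at 2.53 Å at the transition state, and the forecast of 2.50 Å for C8-C1 was 0.03 Å too short, which counts as a hit. The optimised geometry has C2-O6 at 1.66 Å; the forecast of 1.75 Å for C2-O6 was 0.09 Å too long, which counts as a hit. For a yardstick, the path ends with C8-C1 at 1.56 Å at the product end of the path and C2-O6 at 1.37 Å.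

Two energies remain to be set beside these structures: what the whole step is worth, and what the climb to the saddle point costs. For the energetics, the level is ωB97X-D/def2-TZVP//B3LYP-D3(BJ)/def2-SVP in the gas phase and the energies are given in electronic energy, unless something else is named; a barrier is counted from the separated molecules. The step as a whole has a reaction energy in electronic energy between the separate, relaxed molecules of the two sides at ωB97X-D/def2-TZVP//B3LYP-D3(BJ)/def2-SVP in the gas phase that comes to -35.2 kcal/mol.

How is the climb made up? Each partner has to be bent into its shape at the saddle point, and the two bent partners then act on each other. The electronic distortion energy of partner A at B3LYP-D3(BJ)/def2-SVP in the gas phase, 26.5 kcal/mol, is larger than that of partner B, 6.7 kcal/mol. Against these costs stands an electronic interaction energy of -11.2 kcal/mol between the two distorted partners at the transition state at B3LYP-D3(BJ)/def2-SVP in the gas phase. The 26.5 kcal/mol of electronic energy to distort partner A, the 6.7 kcal/mol of electronic energy to distort partner B and the electronic interaction energy of -11.2 kcal/mol between them add up to the barrier of 22.0 kcal/mol in electronic energy above the separated molecules at B3LYP-D3(BJ)/def2-SVP in the gas phase. The height that the question asks for comes out as a barrier of 27.8 kcal/mol in electronic energy above the separated molecules at ωB97X-D/def2-TZVP//B3LYP-D3(BJ)/def2-SVP in the gas phase. The blind forecast of 30.0 kcal/mol for the barrier in electronic energy above the separated molecules at ωB97X-D/def2-TZVP//B3LYP-D3(BJ)/def2-SVP in the gas phase was 2.2 kcal/mol too high.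

The frontier orbitals of the two partners come next. Partner A enters with the HOMO of partner A at -5.9 eV at B3LYP-D3(BJ)/def2-SVP and the LUMO of partner A at -0.8 eV at B3LYP-D3(BJ)/def2-SVP. Partner B enters with the HOMO of partner B at -6.9 eV at B3LYP-D3(BJ)/def2-SVP and the LUMO of partner B at -0.7 eV at B3LYP-D3(BJ)/def2-SVP. The gap from the HOMO of partner B to the LUMO of partner A at B3LYP-D3(BJ)/def2-SVP, 6.1 eV, is larger than the gap from the HOMO of partner A to the LUMO of partner B at B3LYP-D3(BJ)/def2-SVP, 5.2 eV.

Which way does charge move, and how far has each bond come at the saddle point? Charges are IAO charges and bond orders are Wiberg bond orders in the IAO basis, at B3LYP-D3(BJ)/def2-SVP. In the computed structure, partner A has taken up 0.10 e of charge at the transition state, and partner B has given up 0.10 e of charge at the transition state. The two new bonds appear as C8-C1 with a bond order of 0.26 at the transition state and C2-O6 with a bond order of 0.55. The other two changing bonds appear as C8-C2 with a bond order of 1.36 and C1-O6 with a bond order of 1.41. As for progress, C8-C1 has made 27% of its change in bond order, and C2-O6 has made 52% of its change in bond order. C2-O6 is further along than C8-C1 at the transition state. The pair of new bonds shows a synchronicity of 0.69 at the transition state. The two forming bonds have made 40% of their change in bond order on average at the transition state, and the blind forecast that the transition state would be early holds: the transition state is early.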